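On seeing the structures, one thought comes at once: `c1(N)n[c:9]([Cl:5])c(-c2ccccc2)c(N[C@@H]2C[C@H](CO)[C@H]([C@H]2O)O)n1.C[NH:2]C>>c1(N)n[c:9]([NH+:2](C)C)c(c(n1)N[C@@H]1C[C@H](CO)[C@H]([C@H]1O)O)-c1ccccc1.[Cl-:5]` replaces the chlorine on a ring carbon by the nitrogen of an amine. The change drawn is an attack of a neutral amine at a chlorine-bearing heteroaryl carbon. The ring that bears chlorine holds two nitrogens, an amino group, a secondary amino group and a phenyl group. C9-N2 forms and C9-Cl5 breaks. On the product side N2 carries a positive charge and chloride stands apart as an ion.

The forecaster judged that a stable anionic addition intermediate would be unlikely in the gas phase. It expected one concerted or nearly concerted transition state instead. The forecaster reasoned that the two ring nitrogens should activate C9 by accepting negative charge. It argued that the two amino groups would donate electrons strongly and make the ring much less electrophilic. The phenyl group was expected to twist, to offer little conjugation and to hinder the approach of the amine. The forecaster thought that the main cost would be charge separation, because a neutral pair would have to develop ammonium and chloride character. It expected only partial relief from a stabilising contact between the hydrogen on N2 and the departing chloride. The forecaster reasoned from these costs to a figure for the free energy barrier. It expected a fairly late transition state because the product should be a poorly stabilised ion pair. The forecaster concluded that C9-N2 should be close to formed, though somewhat longer than its final length. It expected C9-Cl5 to be clearly stretched beyond its length in the reactant.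

Energies and coordinates rest on OrbMol v2, a neural network potential. Throughout, barriers start from the complex of the two partners, in gas-phase free energy (low modes treated after Grimme, 1 atm and 298 K). This step carries a 29.8 kcal/mol barrier. The blind forecast of 36.0 kcal/mol for the barrier lies 6.2 kcal/mol over the calculated value. Next comes a 15.8 kcal/mol reaction energy, from one end of the path to the other, the products staying together as an ion pair. A single arrangement and conformer of the partners was followed, and a lower one is not ruled out.

The structure of the saddle point remains. The charges and the Wiberg bond orders were computed with GFN2-xTB. Between the partners, the dimethylamine has given up electron density at the saddle point, and the substrate has taken up electron density at the saddle point. The two bonds show C9-N2 with a bond order of 0.58 in the transition state and C9-Cl5 with a bond order of 0.77.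

For the new bond, the computation shows a C9-N2 distance of 1.50 Å at the path's product end, and the saddle point shows C9-N2 of length 1.73 Å at the transition state. The forecast of 1.66 Å for C9-N2 is 0.07 Å shorter than the calculated value. On the bond to chlorine, the optimised structures give C9-Cl5 at 1.74 Å at the reactant end and C9-Cl5 measuring 1.90 Å at the saddle point. The forecast of 2.35 Å for C9-Cl5 is 0.45 Å longer than the calculated value. The potential imitates ωB97M-V with def2-TZVPD. To match DFT on similar steps, the energy of the saddle point was lowered by three tenths of a kcal/mol.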